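What the forecaster had in front of it was the drawn structures, the bonds that change, the level, the medium and the question asked; it had no number of the calculation. The reaction as drawn is `C[C@@H]1[C@@H](CO)[C@@H:8]2[CH:5]=[N:6][C@H:2]1[N:9]=[N:4]2>>C[C@@H]1[C@@H](CO)[CH:8]=[CH:5][N:6]=[CH:2]1.[N:4]#[N:9]`. The step drawn here, read from left to right, is a retro-Diels-Alder loss of dinitrogen from the bridged adduct of an azine and an alkene or allene.

Three bridges join C8 and C2 in the reactant: the azo unit of N4 and N9, the unit of C5 and N6 with its carbon-nitrogen double bond, and the two saturated carbons that carry the hydroxymethyl and methyl groups. C8-N4 and N9-C2 break. Dinitrogen leaves, and a six-membered ring remains. In that ring C8-C5 rises to a double bond, C2-N6 rises to a double bond and N6-C5 drops to a single bond. C2 is bonded to both N6 and N9, while C8 is bonded to C5, N4 and the carbon bearing the hydroxymethyl group.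

The forecaster reasoned that the triple bond of the departing dinitrogen would be very strong, so the step should run strongly downhill. The forecaster concluded that the transition state should therefore be early. The forecaster assumed that the azo group would be a poor partner and that the product would gain conjugation; it inferred a barrier from these points. The two breaking bonds were not expected to be equivalent. The forecaster reasoned that C2 would draw help from the adjacent nitrogen lone pair, while C8 should have less help. It concluded that N9-C2 should be somewhat longer than C8-N4 at the transition state, and it guessed a length for each.

Energies come next, and here the level is PBE0-D3(BJ)/def2-SVP//B3LYP-D3(BJ)/def2-SVP in the gas phase, the energies are given in electronic energy and a barrier is counted from the reactant at its lowest located minimum, unless something else is named. The two sides of the step lie apart by a reaction energy of -20.6 kcal/mol in electronic energy between the separate, relaxed molecules of the two sides at PBE0-D3(BJ)/def2-SVP//B3LYP-D3(BJ)/def2-SVP in the gas phase. For the climb to the saddle point, the barrier in electronic energy above the reactant at its lowest located minimum in the gas phase, always with the saddle point and the minima on both sides as optimised at B3LYP-D3(BJ)/def2-SVP, comes to 9.5 kcal/mol at B3LYP-D3(BJ)/def2-SVP, 11.7 kcal/mol at M06-2X/6-311+G(d,p), 13.0 kcal/mol at ωB97M-V/def2-TZVP, 13.2 kcal/mol at ωB97X-D/def2-TZVP and 13.6 kcal/mol at PBE0-D3(BJ)/def2-SVP. The blind forecast of 28.0 kcal/mol for the barrier in electronic energy above the reactant at its lowest located minimum at PBE0-D3(BJ)/def2-SVP//B3LYP-D3(BJ)/def2-SVP in the gas phase turned out 14.4 kcal/mol too high.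

The saddle point on this path has a single imaginary frequency of 514i cm-1. The optimised reactant has a C8-N4 distance of 1.51 Å at the reactant end of the path, and the saddle point has a C8-N4 distance of 1.91 Å at the transition state. The forecast of 2.10 Å for C8-N4 turned out 0.19 Å too long. On the other side of the azo bridge the structures give an N9-C2 distance of 1.50 Å at the reactant end of the path and then an N9-C2 distance of 1.78 Å at the transition state. The forecast of 2.20 Å for N9-C2 turned out 0.42 Å too long. Set side by side, N9-C2 at the transition state, 1.78 Å, is shorter than C8-N4, 1.91 Å. The forecast that N9-C2 would be the longer of the two does not hold. The motion across the saddle point divides as well: C8-N4 makes up 57% of the stretching of the two breaking bonds in the imaginary mode, and N9-C2 makes up 43% of the stretching of the two breaking bonds in the imaginary mode.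

The remaining question concerns how far the bonds have come, and for that the charges are IAO charges and the bond orders are of Wiberg's kind, in the IAO basis, at B3LYP-D3(BJ)/def2-SVP. Along the path the bonds change in one stage. The breaking bonds stand with C8-N4 with a bond order of 0.53 at the transition state and N9-C2 with a bond order of 0.59. Within the ring the saddle point has C8-C5 with a bond order of 1.27, C2-N6 with a bond order of 1.27 and N6-C5 with a bond order of 1.57. The departing pair of nitrogens has N4-N9 with a bond order of 2.34. In terms of progress, C8-N4 stands at 44% of its change in bond order, and N9-C2 stands at 38% of its change in bond order. On average the two breaking bonds stand at 41% of their change in bond order. The step also carries a synchronicity of 0.92 at the transition state. The blind forecast that the transition state would be early does not hold: the saddle point is central. PBE0-D3(BJ)/def2-SVP puts this step's reaction energy too high: on the same geometries ωB97M-V/def2-TZVP gives -33.4 kcal/mol.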